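`[CH:4]#[N+:9][CH2-:7].CC(C)[C:6]#[CH:3]`

Both alkynes carry their varied group on C6, the internal alkyne carbon, while C3 is the terminal alkyne carbon and bears only hydrogen. In the isopropyl member, `[CH:3]#[C:6]C(C)C`, a branched carbon stands directly on C6. In the methoxymethyl member, `[CH:3]#[C:6]COC`, a methylene stands on C6 and carries the ether oxygen. The other reactant, `[CH:4]#[N+:9][CH2-:7]`, is the same in both reactions: C4 is its carbon triply bonded to N9, and C7 is its methylene end. For the isopropyl member the reaction as drawn is `[CH:4]#[N+:9][CH2-:7].CC(C)[C:6]#[CH:3]>>CC(C)[C:6]1=[CH:3][CH:4]=[N:9][CH2:7]1`. The product `CC(C)[C:6]1=[CH:3][CH:4]=[N:9][CH2:7]1` contains a five-membered ring. Two bonds form, C4-C3 and C7-C6, and the varied group stands on C6, an atom of the second of these.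

The forecaster reasoned that the other reactant would act as a nucleophile; electron density fed into the triple bond or a blocked approach at C6 should raise the barrier. The forecaster reasoned that the isopropyl group would feed electron density into the triple bond and that its two methyl groups would stand near the approach of C7. It reasoned that the ether oxygen would draw electron density through the methylene and that the slimmer methoxymethyl group would leave the approach to C6 freer. Both arguments should point the same way, and the methoxymethyl alkyne was expected to have the lower barrier. The forecaster judged the gap between the two barriers to be real yet limited.

Unless something else is named, barriers are counted from the separated molecules and given in electronic energy, in the gas phase, at ωB97M-V/def2-TZVP//B3LYP-D3(BJ)/def2-SVP. On the direction of the effect, the blind forecast that the methoxymethyl member would have the lower barrier holds: the barrier in electronic energy above the separated molecules at ωB97M-V/def2-TZVP//B3LYP-D3(BJ)/def2-SVP in the gas phase for the isopropyl member, 10.5 kcal/mol, is higher than that for the methoxymethyl member, 7.8 kcal/mol. The blind forecast of 1.5 kcal/mol for the gap by which the methoxymethyl member would lie below the other, both barriers taken in electronic energy above the separated molecules at ωB97M-V/def2-TZVP//B3LYP-D3(BJ)/def2-SVP in the gas phase, came out 1.2 kcal/mol too small, which counts as a hit. In the calculation, the barrier in electronic energy above the separated molecules at ωB97M-V/def2-TZVP//B3LYP-D3(BJ)/def2-SVP in the gas phase of the isopropyl member lies 2.7 kcal/mol above that of the methoxymethyl member.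

The transition states come next. By bond order is meant the Wiberg bond order in the IAO basis, by charge the IAO charge, at B3LYP-D3(BJ)/def2-SVP. The bond to ask about at this point is C7-C6, at the carbon that bears the varied group. C7-C6 at the transition state of the methoxymethyl member, 2.51 Å, is longer than that bond at the transition state of the isopropyl member, 2.46 Å. The other new bond, C4-C3, ends on the terminal carbon C3. The two members are about the same in the C4-C3 distance, the charge on C4, the charge on C7, the charge on C3 and the charge on C6, all at the transition state.

Each member can then be read on its own. C4-C3 at the transition state of the isopropyl member, 2.44 Å, and C7-C6, 2.46 Å, are about the same, and at the transition state of the isopropyl member, C7-C6 and C4-C3 are about equally far along. C7-C6 at the transition state of the methoxymethyl member, 2.51 Å, is longer than C4-C3, 2.41 Å, and at the transition state of the methoxymethyl member, C4-C3 and C7-C6 are about equally far along. The transition state is early in both members.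

The step ends at the ring product in each member. The reaction energy in electronic energy between the separate, relaxed molecules of the two sides at ωB97M-V/def2-TZVP//B3LYP-D3(BJ)/def2-SVP in the gas phase for the methoxymethyl member, -96.6 kcal/mol, is lower than that for the isopropyl member, -94.9 kcal/mol. The barrier in electronic energy above the separated molecules at B3LYP-D3(BJ)/def2-SVP in the gas phase for the methoxymethyl member, 5.4 kcal/mol, is lower than that for the isopropyl member, 8.1 kcal/mol.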